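For the step `COC/[CH:7]=[CH:5]/[CH2:2][O:4][C:6](N(C)C)=[CH2:9]>>COC[C@H:7]([CH2:9][C:6](N(C)C)=[O:4])[CH:5]=[CH2:2]`, which bonds change between the two sides, what stands at the reacting atoms, and where does the step stand within its class?

C9-C7 has to be made and O4-C2 has to be broken.

The step drawn here, read from left to right, is a Claisen-type [3,3]-sigmatropic rearrangement of an allyl vinyl or allyl aryl ether, sulfide or amine.

The reactant is an open-chain molecule in which the oxygen O4 joins two carbon units. On one side of O4 lies C6, which also carries a dimethylamino group and is double-bonded to the methylene carbon C9. On the other side lies the methylene carbon C2, which is bonded to C5. C5 is joined to C7 by a double bond, drawn trans, and C5 and C7 each carry one hydrogen. C7 also bears a methoxymethyl group.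

The product is an open-chain amide with a terminal alkene. C6-O4 rises to a double bond and C9-C6 drops to a single bond, leaving O4 as the carbonyl oxygen of the amide. C2-C5 rises to a double bond and C5-C7 drops to a single bond, leaving C5 and C2 as a vinyl group on C7. C7 is a stereocentre in the product, drawn as one enantiomer, and carries hydrogen, the methoxymethyl group, the vinyl group and C9.

Each reaction energy is taken between the reactant and the product, each at its lowest located minimum; both levels are run on one set of geometries, from B3LYP-D3(BJ)/def2-SVP; electronic energies in the gas phase are used throughout.

This step's reaction energy reads -31.3 kcal/mol at M06-2X/def2-TZVP and -34.2 kcal/mol at ωB97M-V/def2-TZVP, a shift of -2.9 kcal/mol.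

Within the class, over 2,197 counted steps, shifts run from -3.4 kcal/mol to -1.4 kcal/mol in eight cases of ten, with a median of -2.6 kcal/mol; this step is among those counted and lies inside that span.

Given a further step of the class, the reaction energy at ωB97M-V/def2-TZVP is estimated as the one at M06-2X/def2-TZVP less 2.6 kcal/mol, allowing 1.2 kcal/mol (how far that span reaches from its median); it is the shift's spread that the margin measures: how near either level comes to the true value is another matter.

Worked on this step, -31.3 kcal/mol less 2.6 kcal/mol makes -33.9 kcal/mol, against -34.2 kcal/mol at ωB97M-V/def2-TZVP; the difference, 0.3 kcal/mol, is inside the margin.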